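In `CO[Si](OC)(OC)[C:3]([S:1][CH2:4][CH:7]=[CH2:8])=[CH2:6]>>CO[Si](OC)(OC)[C:3](=[S:1])[CH2:6][CH2:8][CH:7]=[CH2:4]`, one new bond, C6-C8, has to be made and one old bond, S1-C4, has to be broken. What else has to change for that to happen? The two sides have to be read atom by atom. On the left, S1 joins C3 to the allyl chain C4, C7, C8, and C3 carries the trimethoxysilyl group and a double bond to the methylene end C6. On the right, C3-S1 rises to a double bond and C6-C3 drops to a single bond. In the chain, C4-C7 rises to a double bond and C7-C8 drops to a single bond. C8 is a free methylene end on the left; on the right, C4 is the free methylene end. The silicon atom and its three methoxy groups are carried through unchanged. As drawn, from left to right, this step is a Claisen-type [3,3]-sigmatropic rearrangement of an allyl vinyl or allyl aryl ether, sulfide or amine.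

Nothing can be said about energy until the structures are settled. The saddle point and the minima on both sides were optimised at B3LYP-D3(BJ)/def2-SVP in the gas phase, and at the saddle point the reacting atoms form a ring of six atoms, in a chair. Every other level is a single point on those structures, and no atom moves. That leaves three things to ask. How high is the barrier? How far does the figure differ from level to level? And where does the product stand against the reactant? What follows is electronic energy at B3LYP-D3(BJ)/def2-SVP in the gas phase, with each barrier counted from the reactant at its lowest located minimum, wherever nothing else is named.

The differences come before the barriers themselves. Start with an exchange of basis set alone. In electronic energy in the gas phase, the change from B3LYP-D3(BJ)/def2-SVP to B3LYP-D3(BJ)/6-31G(d)//B3LYP-D3(BJ)/def2-SVP lowers the barrier, counted from the reactant at its lowest located minimum, by 1.5 kcal/mol. A different basis set can be tried in the same way. In electronic energy in the gas phase, the change from B3LYP-D3(BJ)/def2-SVP to B3LYP-D3(BJ)/def2-TZVP//B3LYP-D3(BJ)/def2-SVP moves the barrier, counted from the reactant at its lowest located minimum, by 1.0 kcal/mol: the two values count as about the same. Now the basis set stays as it was and another functional takes over. In electronic energy in the gas phase, the change from B3LYP-D3(BJ)/def2-SVP to ωB97X-D/def2-SVP//B3LYP-D3(BJ)/def2-SVP raises the barrier, counted from the reactant at its lowest located minimum, by 5.2 kcal/mol.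

Those are differences, and each needs a figure to stand on. What does the barrier itself come to, taken in the same order? The starting figure is a barrier that comes to 18.0 kcal/mol above the reactant at its lowest located minimum, in electronic energy at B3LYP-D3(BJ)/def2-SVP in the gas phase. Next stands a barrier that comes to 16.5 kcal/mol above the reactant at its lowest located minimum, in electronic energy at B3LYP-D3(BJ)/6-31G(d)//B3LYP-D3(BJ)/def2-SVP in the gas phase. The calculation then has a barrier that comes to 19.0 kcal/mol above the reactant at its lowest located minimum, in electronic energy at B3LYP-D3(BJ)/def2-TZVP//B3LYP-D3(BJ)/def2-SVP in the gas phase. The series closes with a barrier that comes to 23.2 kcal/mol above the reactant at its lowest located minimum, in electronic energy at ωB97X-D/def2-SVP//B3LYP-D3(BJ)/def2-SVP in the gas phase.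

A barrier leaves the end of the path untold. What separates the product from the reactant at each of these levels? The starting figure here is a -3.4 kcal/mol reaction energy between the reactant and the product, each at its lowest located minimum, in electronic energy at B3LYP-D3(BJ)/def2-SVP in the gas phase. Next stands a -4.0 kcal/mol reaction energy between the reactant and the product, each at its lowest located minimum, in electronic energy at B3LYP-D3(BJ)/6-31G(d)//B3LYP-D3(BJ)/def2-SVP in the gas phase. The calculation then has a -1.3 kcal/mol reaction energy between the reactant and the product, each at its lowest located minimum, in electronic energy at B3LYP-D3(BJ)/def2-TZVP//B3LYP-D3(BJ)/def2-SVP in the gas phase. The series closes with a -4.6 kcal/mol reaction energy between the reactant and the product, each at its lowest located minimum, in electronic energy at ωB97X-D/def2-SVP//B3LYP-D3(BJ)/def2-SVP in the gas phase.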